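Notes to self on `CO[c:1]1o[cH:4][cH:9][cH:8]1.N#C/[CH:3]=[CH:6]\C#N>>CO[C@:1]12O[C@H:4]([CH:9]=[CH:8]1)[C@@H:6](C#N)[C@H:3]2C#N`. Start with what sits on the reacting atoms. In `CO[c:1]1o[cH:4][cH:9][cH:8]1` the ring is five-membered, with the ring oxygen joined to both C1 and C4. C1 carries the methoxy group; C4, C9 and C8 each carry a hydrogen. In `N#C/[CH:3]=[CH:6]\C#N` the double bond is C3-C6, and each of its two carbons bears one cyano group and one hydrogen, the two cyano groups being cis as drawn.

The product `CO[C@:1]12O[C@H:4]([CH:9]=[CH:8]1)[C@@H:6](C#N)[C@H:3]2C#N` tells which bonds must change. C1-C3 forms and C4-C6 forms, two new bonds. C1-C8 drops to a single bond, C9-C4 drops to a single bond, and C3-C6 drops to a single bond. C8-C9 rises to a double bond. The ring oxygen ends up as a bridge between C1 and C4. C1 now holds four non-hydrogen neighbours: the methoxy oxygen, the bridging oxygen, C8 and C3. At the saddle point the reacting atoms C1, C8, C9, C4, C6 and C3 form a ring of six atoms, and the arrangement is exo.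

All stationary points were optimised at B3LYP-D3(BJ)/def2-SVP; every other level is a single point on those structures. What I want to keep for later: how high is the barrier at the optimisation level, what does each of the other two levels give for it, and what is the reaction energy at each?

Convention for these notes: energies are given in electronic energy at B3LYP-D3(BJ)/def2-SVP in the gas phase, unless something else is named, and a barrier is counted from the separated molecules.

Barriers in one go: with the saddle point and the minima on both sides kept as optimised at B3LYP-D3(BJ)/def2-SVP, the barrier in electronic energy above the separated molecules in the gas phase comes to 9.5 kcal/mol at B3LYP-D3(BJ)/def2-SVP, 12.9 kcal/mol at B3LYP-D3(BJ)/def2-TZVP and 13.2 kcal/mol at M06-2X/def2-TZVP.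

Now the two sides of the step. At the optimisation level I have a reaction energy in electronic energy between the separate, relaxed molecules of the two sides at B3LYP-D3(BJ)/def2-SVP in the gas phase that comes to -8.8 kcal/mol. With the same functional name and the other basis set there is a reaction energy in electronic energy between the separate, relaxed molecules of the two sides at B3LYP-D3(BJ)/def2-TZVP//B3LYP-D3(BJ)/def2-SVP in the gas phase that comes to -4.4 kcal/mol. The third level gives a reaction energy in electronic energy between the separate, relaxed molecules of the two sides at M06-2X/def2-TZVP//B3LYP-D3(BJ)/def2-SVP in the gas phase that comes to -11.2 kcal/mol.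

Finally the shifts of the barrier against the optimisation level, same order of levels. Going from B3LYP-D3(BJ)/def2-SVP to B3LYP-D3(BJ)/def2-TZVP//B3LYP-D3(BJ)/def2-SVP, in electronic energy in the gas phase, raises the barrier, counted from the separated molecules, by 3.4 kcal/mol. Going from B3LYP-D3(BJ)/def2-SVP to M06-2X/def2-TZVP//B3LYP-D3(BJ)/def2-SVP, in electronic energy in the gas phase, raises the barrier, counted from the separated molecules, by 3.7 kcal/mol.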